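`C[C@H:8](c1cc(F)cc(F)c1)/[CH:4]=[CH:1]\[CH:9]=[CH2:2]`

Before asking how the two routes differ, it pays to ask what they share, and that can be read straight from the drawn structures. Both begin from the same connectivity: a carbon, C8, that carries a methyl group, a difluorophenyl ring and the hydrogen H8, joined through C4, C1 and C9 to a terminal methylene carbon, C2. One route is drawn as `C[C@H:8](c1cc(F)cc(F)c1)/[CH:4]=[CH:1]\[CH:9]=[CH2:2]>>C/[C:8](c1cc(F)cc(F)c1)=[CH:4]\[CH:1]=[CH:9]/[CH3:2]` and the other as `C[C@@H:8](c1cc(F)cc(F)c1)/[CH:4]=[CH:1]\[CH:9]=[CH2:2]>>C/[C:8](c1cc(F)cc(F)c1)=[CH:4]/[CH:1]=[CH:9]\[CH3:2]`. The reactants in these drawings are mirror images, but either enantiomer can take either route.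

What has to change? In both routes H8-C8 breaks and H8-C2 forms, and the hydrogen ends up on what becomes a methyl group at the chain's end. C8-C4 rises to a double bond and C1-C9 rises to a double bond. C4-C1 drops to a single bond and C9-C2 drops to a single bond. The list of bonds is identical for the two routes.

Where, then, is the fork? It lies in the product's new double bond at C8. C8 bears a methyl group and an aryl group, and these can be placed in two ways relative to the rest of the chain. The EZ-alkenes path leads to `C/C=C\C=C(/C)c1cc(F)cc(F)c1`, the ZZ-alkenes path to `C/C=C\C=C(\C)c1cc(F)cc(F)c1`.

Three questions are open. How far has the hydrogen travelled at each saddle point? How high is each barrier? Does the arrangement at C8 separate the two barriers?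

The hydrogen comes up for inspection at once, and a word on terms is needed for that: by bond order is meant the Wiberg bond order in the IAO basis, by charge the IAO charge, at B3LYP-D3(BJ)/def2-SVP. Is the old bond to H8 given up ahead of the new one? The computed bond orders say that H8-C8 and H8-C2 are about equally far along at the EZ-alkenes transition state. The same question has to be put separately to the other route, and there, at the ZZ-alkenes transition state, H8-C8 and H8-C2 are about equally far along. Where along the way does the saddle point lie? In the calculation, the transition state is central in both paths. Do the charges on the atoms that hand over and receive the hydrogen tell the routes apart? On that point the two paths are about the same in the mean share of their change in bond order that the two forming and breaking bonds have made, the charge on H8, the charge on C8, the charge on C2 and the synchronicity, all at the transition state.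

Now the energies, and with them a convention: what follows is electronic energy at ωB97M-V/def2-TZVP on geometries from B3LYP-D3(BJ)/def2-SVP in the gas phase wherever nothing else is named, with each barrier counted from the reactant at its lowest located minimum. How high are the two barriers? The calculation finds that the barrier in electronic energy above the reactant at its lowest located minimum at ωB97M-V/def2-TZVP//B3LYP-D3(BJ)/def2-SVP in the gas phase on the EZ-alkenes path, 37.1 kcal/mol, and that on the ZZ-alkenes path, 37.7 kcal/mol, are about the same. A sceptic asks next for the gap itself, stated with its own judgement: the barrier in electronic energy above the reactant at its lowest located minimum at ωB97M-V/def2-TZVP//B3LYP-D3(BJ)/def2-SVP in the gas phase of the ZZ-alkenes path and that of the EZ-alkenes path lie 0.6 kcal/mol apart, which counts as about the same.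

What does each route give back once the hydrogen has arrived? The one route comes to a reaction energy of -4.7 kcal/mol in electronic energy between the separate, relaxed molecules of the two sides at ωB97M-V/def2-TZVP//B3LYP-D3(BJ)/def2-SVP in the gas phase on the EZ-alkenes path. The other comes to a reaction energy of -4.6 kcal/mol in electronic energy between the separate, relaxed molecules of the two sides at ωB97M-V/def2-TZVP//B3LYP-D3(BJ)/def2-SVP in the gas phase on the ZZ-alkenes path. Set side by side, the reaction energy in electronic energy between the separate, relaxed molecules of the two sides at ωB97M-V/def2-TZVP//B3LYP-D3(BJ)/def2-SVP in the gas phase on the EZ-alkenes path, -4.7 kcal/mol, and that on the ZZ-alkenes path, -4.6 kcal/mol, are about the same.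

One further check remains. What do the barriers look like where the geometries themselves were optimised? The optimised structures yield a barrier of 32.6 kcal/mol in electronic energy above the reactant at its lowest located minimum at B3LYP-D3(BJ)/def2-SVP in the gas phase on the EZ-alkenes path. Its rival has a barrier of 33.4 kcal/mol in electronic energy above the reactant at its lowest located minimum at B3LYP-D3(BJ)/def2-SVP in the gas phase on the ZZ-alkenes path. In the comparison, the barrier in electronic energy above the reactant at its lowest located minimum at B3LYP-D3(BJ)/def2-SVP in the gas phase on the EZ-alkenes path, 32.6 kcal/mol, and that on the ZZ-alkenes path, 33.4 kcal/mol, are about the same.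

What is the verdict on the fork at C8? On the computed barriers, the EZ-alkenes path and the ZZ-alkenes path lie too close to name a winner.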